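`C[C@H:8]1[C:1](F)=[CH:3][CH2:7][S:2]1(=O)=O>>C/[CH:8]=[C:1](/F)[CH:3]=[CH2:7].O=[S:2]=O`

`C[C@@H:8]1[C:1](Cl)=[CH:3][CH2:7][S:2]1(=O)=O>>C/[CH:8]=[C:1](/Cl)[CH:3]=[CH2:7].O=[S:2]=O`

The two reactions drawn here belong to one class: read from left to right, each is a cheletropic loss of sulfur dioxide from a 3-sulfolene to a diene.

The one change: the fluorine on C1 of the fluoro member is a chlorine on C1 of the chloro member. The reactants are drawn with opposite configurations at C8, but the hand is arbitrary: each reacts with the same barrier as its own mirror image. Each reactant is a five-membered ring, running S2, C7, C3, C1, C8 and back to S2. S2 carries two oxygens, C8 carries a methyl group and one hydrogen, C7 is a methylene, and C3 carries one hydrogen. The ring double bond joins C1 and C3. In both members, C8-S2 and C7-S2 break, and no new bond forms between separate atoms. C8-C1 and C3-C7 each rise to a double bond, and C1-C3 drops to a single bond. The halogen sits on C1, which has no bond to S2; C1 is next to C8, one of the two carbons that part from S2. The products are sulfur dioxide, made of S2 and its two oxygens, and an open-chain diene with the carbon chain C8, C1, C3, C7.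

The barriers are given in electronic energy, in the gas phase; a gap is called only where it is larger than 1.0 kcal/mol; each structure is the one optimised at B3LYP-D3(BJ)/def2-SVP, whatever the level of its energy; either member's barrier starts from the reactant at its lowest located minimum. At B3LYP-D3(BJ)/def2-SVP, the fluoro member has a barrier of 22.4 kcal/mol and the chloro member one of 23.5 kcal/mol, a gap of 1.1 kcal/mol with the fluoro member as the lower. The fluoro member's barrier stands at 27.4 kcal/mol and the chloro member's at 28.6 kcal/mol at B3LYP-D3(BJ)/def2-TZVP; the fluoro member's is the lower by 1.2 kcal/mol. With the change of level the fluoro member's barrier moves by +5.0 kcal/mol and the chloro member's by +5.1 kcal/mol: the gap (the chloro member's barrier less the fluoro member's) goes from +1.1 kcal/mol to +1.2 kcal/mol and so moves by 0.1 kcal/mol. Among 397 counted pairs that 293 reactions of the class form, by size, the median move is 5.1 kcal/mol for a barrier and 0.5 kcal/mol for a gap, and eight gaps of ten move by 1.2 kcal/mol or less; counted over the 225 pairs whose gap is called at B3LYP-D3(BJ)/def2-SVP: the same order at B3LYP-D3(BJ)/def2-TZVP in 183, the other order in none, too close to call in 42; this pair is among those counted. Should a further pair of this class come up, the gap at B3LYP-D3(BJ)/def2-TZVP is usually found within 1.2 kcal/mol of the gap at B3LYP-D3(BJ)/def2-SVP; the barriers themselves move at least twice as far: 5.1 kcal/mol in the median against 0.5 kcal/mol; none of these numbers says how accurate either level is. With 0.1 kcal/mol, the move of this pair's gap lies within the allowance of 1.2 kcal/mol; and the order stands: the lower barrier is the fluoro member's at B3LYP-D3(BJ)/def2-SVP and at B3LYP-D3(BJ)/def2-TZVP.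

How often such an estimate holds was counted on some computed cases of the class; for further cases it may hold less often.

The barriers are better taken from ωB97M-V/def2-TZVP, which on the same geometries gives 37.0 kcal/mol for the fluoro member and 38.3 kcal/mol for the chloro member.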